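The forecaster thought of one chain closing on itself: `CC(=O)O/[CH:1]=[CH:9]/[CH:6]=[CH:5]/COC[CH:4]=[CH2:3]>>CC(=O)O[C@H:1]1[CH2:3][C@H:4]2COC[C@H:5]2[CH:6]=[CH:9]1`. As drawn, from left to right, this step is an intramolecular Diels-Alder reaction. The four carbons C1, C9, C6 and C5 form the diene, with its two double bonds at C9-C1 and C5-C6. C1 carries the oxygen of the ester group. C5 is tied to C4 by a three-atom ether tether, and C4 is double-bonded to the terminal methylene carbon C3. C1 stands at the end of the diene remote from the tether. Two bonds form, C5-C4 and C1-C3. C6-C9 rises to a double bond, while C5-C6, C9-C1 and C4-C3 each drop to a single bond. The ester group and the ether oxygen stay attached as drawn on both sides of the arrow. The product is a five-membered ether ring fused to a six-membered carbon ring that keeps one double bond.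

The forecaster judged the alkene to be unactivated. The forecaster reasoned that the ester oxygen on C1 should act as a donor with no strong acceptor to pair with. The forecaster argued that the driving force should come mainly from the tether, with little help expected from orbital complementarity. From these points the forecaster inferred a figure for the barrier. For the geometry, the tether should make the two forming bonds unequal at the transition state. The forecaster argued that C5-C4 should be the shorter one, since it would close the small ring between atoms that the tether would already hold near each other. The forecaster expected C1-C3 to stay the longer one, between the donor-bearing end of the diene and the free methylene end of the alkene. The forecaster concluded that lengths of this order should place the transition state in the middle of the path, with the diene and the alkene only partly pyramidalized.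

How high, then, is the climb from the open chain? Here the level is ωB97M-V/def2-TZVP//B3LYP-D3(BJ)/def2-SVP in the gas phase, energies are told in electronic energy and a barrier is measured from the minimum at the reactant end of the path, save where something else is named. For this closure the calculation gives a 21.0 kcal/mol barrier at ωB97M-V/def2-TZVP//B3LYP-D3(BJ)/def2-SVP in the gas phase, in electronic energy, above the minimum at the reactant end of the path. The blind forecast of 23.5 kcal/mol for the barrier in electronic energy above the minimum at the reactant end of the path at ωB97M-V/def2-TZVP//B3LYP-D3(BJ)/def2-SVP in the gas phase lies 2.5 kcal/mol over the calculated value. Across the whole step, from open chain to fused rings, comes a reaction energy of -43.6 kcal/mol at ωB97M-V/def2-TZVP//B3LYP-D3(BJ)/def2-SVP in the gas phase, in electronic energy, between the minima at the two ends of the path.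

The saddle point itself has a cis ring fusion. It carries a single imaginary frequency of 487i cm-1, and the path runs in one stage. What do the two forming bonds look like there? The optimised structure has C5-C4 measuring 2.25 Å at the transition state. The forecast of 2.05 Å for C5-C4 is 0.20 Å shorter than the calculated value. At the other new bond, the calculation finds C1-C3 measuring 2.22 Å. The forecast of 2.35 Å for C1-C3 is 0.13 Å longer than the calculated value and counts as a hit. The guess that the forming bonds would be unequal, with C5-C4 the shorter, does not hold: they are about the same length. For scale, the finished ring bonds stand with C5-C4 measuring 1.55 Å at the product end of the path and C1-C3 measuring 1.53 Å. In the motion that crosses the saddle point, of the stretching of the two forming bonds in the imaginary mode, C5-C4 makes up 47%.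

Lengths are one measure of this structure, and the distribution of electrons is another. The charges are IAO charges and the bond orders are of Wiberg's kind, in the IAO basis, at B3LYP-D3(BJ)/def2-SVP. Within the old diene, the saddle point has a bond order of 1.40 for C6-C9 at the transition state, beside a bond order of 1.48 for C5-C6 and a bond order of 1.43 for C9-C1. The alkene bond shows a bond order of 1.52 for C4-C3. At the ester-bearing end, C1 goes with 0.05 e on C1 at the reactant end of the path and 0.08 e on C1 at the transition state. At the tether end, C5 shows -0.15 e on C5 at the reactant end of the path and -0.15 e on C5 at the transition state. The bond order of C5-C4 at the transition state, 0.33, and that of C1-C3, 0.36, are about the same. C5-C4 has made 33% of its change in bond order at the transition state, and C1-C3 has made 36% of its change in bond order. On average the two forming bonds stand at 35% of their change in bond order. C1-C3 and C5-C4 are about equally far along at the transition state. There remains the position of the saddle point along the path. The blind forecast that the transition state would be central does not hold: the saddle point is early.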